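Look at the board with me, and read the step from left to right: `c12c(=O)[nH]c[n:7]c2n([C@@H]2C[C@H](CO)[C@@H](CO)[C@H]2CO)nn1.[CH3:9][Br:1]>>OC[C@@H]1[C@@H](CO)[C@H]([C@@H](C1)n1nnc2c1[n+:7](c[nH]c2=O)[CH3:9])CO.[Br-:1]`.

At first sight the forecaster pictured N7 using its in-plane lone pair to attack C9 from the side opposite bromine. As drawn, the step is a halide displacement at carbon by a pyridine-type nitrogen.

What comes next, if you have only these structures? The forecaster reasoned that two neutral molecules must give a cation and a bromide anion, and that charge would have to separate. It expected a strongly polarised transition state for that reason.

What did it make of N7? The forecaster judged it a weak nucleophile. It reasoned that the ring carbonyl group and the three-nitrogen ring would both draw density from N7.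

How high should the barrier be, then? The forecaster pictured a simple pyridine with this electrophile as its baseline. It expected the poorer nucleophile to add to that barrier. Joining two molecules into one should then cost something extra in free energy.

And the shape of the transition state? The forecaster reasoned that charge separation would push it late. It argued that bromide would have to be leaving before the ion pair felt its electrostatic attraction. The forecaster expected C9-Br1 to be stretched beyond its normal length and N7-C9 to be fairly short.

Now turn to the calculation. The neural network potential OrbMol v2 yielded coordinates and energies. One convention, and you need it for every energy below: values are gas-phase free energy (Grimme's treatment of low modes, 298 K, 1 atm), measured from the separated molecules, if nothing else is said. How high is the step, then? The calculation comes to a barrier of 44.1 kcal/mol. The blind guess of 35.0 kcal/mol for the barrier turned out 9.1 kcal/mol too low. The barrier belongs to one starting conformer.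

Next you want the geometry, and one more convention goes with it: GFN2-xTB provided charges and Wiberg bond orders. Take the bond that breaks, C9-Br1. The calculation assigns a bond order of 0.54 for C9-Br1 at the saddle point. Set the lengths side by side: C9-Br1 at 1.94 Å at the reactant end, and then C9-Br1 at 2.52 Å in the transition state. The forecast of 2.51 Å for C9-Br1 came out 0.01 Å too short.

Now the bond that forms, N7-C9. Here the optimised structure shows a bond order of 0.39 for N7-C9. Lengths next: you can read N7-C9 at 1.48 Å at the end of the path, and beside it N7-C9 at 1.90 Å at the saddle point. As to this distance, the guess of 2.02 Å for N7-C9 ended up 0.12 Å too long. The potential mimics ωB97M-V in def2-TZVPD.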